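Groups at the reacting atoms first, as drawn in `CC(=O)[C:1]#[N+:9][N-:5]C.Cl[C:7]#[CH:4]>>CC(=O)[c:1]1[n:9][n:5](C)[cH:4][c:7]1Cl`: an acetyl group on C1, a methyl group on N5, a chlorine on C7 and a hydrogen on C4. The step drawn here, read from left to right, is a 1,3-dipolar cycloaddition of a nitrile imine to an alkyne.

The three-atom partner, `C[N-:5][N+:9]#[C:1]C(C)=O`, is a chain running C1, N9, N5. C1 is joined to N9 by a triple bond, and its only other neighbour is the carbonyl carbon of the acetyl group. N9 bears the formal plus charge and carries no substituent, its two neighbours being C1 and N5. N5 bears the formal minus charge, and its other neighbour is the methyl carbon. The two ends of the chain are therefore C1 and N5, with N9 between them. The other partner, `[CH:4]#[C:7]Cl`, is a two-carbon alkyne: C7 and C4 are joined by a triple bond, C7 carries the chlorine and C4 carries the hydrogen.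

Two bonds form, C1-C7 and N5-C4. The acetyl-bearing carbon pairs with the chlorine-bearing carbon, and the methyl-bearing nitrogen pairs with the hydrogen-bearing carbon. No bond breaks. C1-N9 and C7-C4, both triple on the left of the drawing, are ordinary ring bonds on the right.

The product, `CC(=O)[c:1]1[n:9][n:5](C)[cH:4][c:7]1Cl`, is a neutral five-membered ring of three carbons and two nitrogens, a pyrazole. Its ring carries the acetyl group on C1, the chlorine on C7, the hydrogen on C4 and the methyl group on N5, with N9 bearing no substituent.

Gas phase, electronic energies, barriers from the separated molecules; the geometries come from B3LYP-D3(BJ)/def2-SVP. This step's barrier is 6.9 kcal/mol at B3LYP-D3(BJ)/def2-SVP and 9.2 kcal/mol at B3LYP-D3(BJ)/def2-TZVP: it moves by +2.3 kcal/mol. That move has a median of +2.5 kcal/mol in its class (103 steps computed alike) and runs from +2.0 kcal/mol to +3.6 kcal/mol in eight of ten: this step lies inside that span. A next step of this class computed alike: its barrier at B3LYP-D3(BJ)/def2-SVP plus the class's median, give or take 1.1 kcal/mol, is what to expect at B3LYP-D3(BJ)/def2-TZVP: it held in eight of ten or more of these steps. Tried on this step: 9.4 kcal/mol expected, 9.2 kcal/mol found at B3LYP-D3(BJ)/def2-TZVP: off by 0.2 kcal/mol, inside the allowance.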